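Which groups sit on or next to the reacting atoms? The step as drawn is `[H]/N=C(/C)[O:5][CH:3]1C[CH2:7]1>>[H]/N=C(/C)[O+:5]=[C-:3]C[CH3:7]`.

In this step a carbon-hydrogen bond forms, a carbon-carbon bond breaks, a carbon-hydrogen bond breaks and a carbon-oxygen single bond becomes a double bond; the steps of its class, steps that start from one molecule, taken from two public data sets and computed anew, all share this pattern of bonds between the same elements. The sorting looks at the changing bonds and at which of them share an atom, at nothing beyond in the molecule; the members hold up to 10 non-hydrogen atoms.

What is the reactant? Its oxygen, O5, stands between two carbons. One of them bears a methyl group and a double bond to a nitrogen that carries one hydrogen. The other is C3, a member of a three-membered carbon ring. C3 carries H3, and it is bonded within the ring to C7 and to an unlabelled methylene carbon. C7 is a methylene carbon too, and it closes the ring through its bonds to C3 and to the unlabelled carbon.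

Which bonds change between these atoms? C3-C7 breaks, and the ring opens. C3-H3 breaks and C7-H3 forms. O5-C3 rises to a double bond. At the saddle point C3, C7 and H3 form a ring of three atoms, with O5 outside it.

What is new in the product? An open chain of three carbons stands where the ring stood, and C7 is its methyl end, joined through the methylene carbon to C3. C3 bears a formal negative charge and holds two neighbours, O5 and that methylene carbon. O5 bears a formal positive charge.

B3LYP-D3(BJ)/def2-SVP for energies, geometries and harmonic frequencies alike, an ideal gas at 298.15 K and 1 atm; in this class one molecule passes through the saddle point, and barriers count from the minimum at the reactant end of the path. A Gibbs free energy of activation adds to the electronic barrier the changes in zero-point energy, thermal enthalpy and, times minus the temperature, entropy. This step's barrier is 60.1 kcal/mol in electronic energy and 56.2 kcal/mol in free energy: a correction of -3.9 kcal/mol. A lone molecule gives up neither its translation nor much of its rotation on the way up, so the entropy term stays small: -0.2 kcal/mol. 199 steps counted for the class: a median correction of -4.2 kcal/mol, four in five between -6.1 kcal/mol and -3.2 kcal/mol; this step's correction lies inside that range. A margin of 1.9 kcal/mol around the electronic barrier less 4.2 kcal/mol took in at least four in five of these steps: keep it for a further step. Here: 55.9 kcal/mol with the median correction, 56.2 kcal/mol by the calculation: 0.3 kcal/mol apart, inside the margin.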